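`CCC[C:5]([N:1](C)[CH2:7][CH:2]=[CH2:3])=[CH2:8]>>CCC/[C:5](=[N:1]/C)[CH2:8][CH2:3][CH:2]=[CH2:7]`

`COC(OC)[C:5]([N:1](C)[CH2:7][CH:2]=[CH2:3])=[CH2:8]>>COC(OC)/[C:5](=[N:1]/C)[CH2:8][CH2:3][CH:2]=[CH2:7]`

The two reactions drawn here belong to one class: read from left to right, each is a Claisen-type [3,3]-sigmatropic rearrangement of an allyl vinyl or allyl aryl ether, sulfide or amine.

One change between the two structures: the group on C5. The propyl member carries a propyl group there, the dimethoxymethyl member a carbon bearing one hydrogen and two methoxy groups. Everything else is common to both. Each reactant is a tertiary amine: N1 holds a methyl group, an allyl chain running C7, C2, C3, and C5, which is double-bonded to the methylene end C8.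

For both reactions, C8-C3 forms and N1-C7 breaks. In the same step C5-N1 rises to a double bond, C8-C5 drops to a single bond, C7-C2 rises to a double bond and C2-C3 drops to a single bond. Worth keeping straight for later: the reacting atoms form a ring of six, N1, C5, C8, C3, C2, C7, and the varied group sits on one of them. C5 is neither end of the forming bond or the breaking bond; it stands next to both, joined to C8 on the forming side and to N1 on the breaking side.

Each product is an imine: C5 is double-bonded to N1, N1 keeps its methyl group, and C5 holds the varied group plus a four-carbon chain running C8, C3, C2, C7, with the terminal double bond between C2 and C7.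

Gaps of 1.0 kcal/mol or less are left uncalled; for either member a barrier is the height above the reactant at its lowest located minimum; no structure is optimised anew for either level: the geometries are those of B3LYP-D3(BJ)/def2-SVP; the barriers are given in electronic energy, in the gas phase.

The propyl member's barrier stands at 37.8 kcal/mol and the dimethoxymethyl member's at 38.2 kcal/mol at B3LYP/def2-SVP: 0.4 kcal/mol apart, and so too close to call.

For the propyl member the barrier at B3LYP-D3(BJ)/def2-SVP is 35.1 kcal/mol, for the dimethoxymethyl member it is 36.3 kcal/mol; the gap is 1.2 kcal/mol, and the lower barrier is the propyl member's.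

Set against B3LYP/def2-SVP, B3LYP-D3(BJ)/def2-SVP moves the propyl member's barrier by -2.7 kcal/mol and the dimethoxymethyl member's by -1.9 kcal/mol; the gap between the two, counted as the dimethoxymethyl member's barrier less the propyl member's, changes from +0.4 kcal/mol to +1.2 kcal/mol, by 0.8 kcal/mol.

For the 1,500 pairs counted in this class, which 1,538 reactions make up, a barrier's move has a median size of 3.3 kcal/mol, a gap's move one of 0.5 kcal/mol, and eight of ten gaps move by no more than 1.0 kcal/mol; the order that is called at B3LYP/def2-SVP, in 877 pairs, stands at B3LYP-D3(BJ)/def2-SVP in 732, is turned round in none and is too close to call in 145; the count takes in this pair too.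

When a further pair of the class is taken up, what the gap is at B3LYP/def2-SVP serves as the estimate at B3LYP-D3(BJ)/def2-SVP, and eight of ten stay within 1.0 kcal/mol of that; a single barrier is another matter: its median move, 3.3 kcal/mol, is at least twice the gap's, 0.5 kcal/mol; what is counted is what the change of level does to a pair's gap, not the error of either level.

This pair's own move of the gap, 0.8 kcal/mol, lies within the 1.0 kcal/mol that covers eight cases of ten; and an order that cannot be called at B3LYP/def2-SVP is called at B3LYP-D3(BJ)/def2-SVP: the lower barrier is the propyl member's.

How often such an estimate holds was counted on some computed cases of the class; for further cases it may hold less often.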